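In `F[C:6]1=[CH:12][CH2:4][CH2:13][CH:8]=[CH:1]1` the two ring carbons that react, C4 and C13, are adjacent methylene groups. The other ring neighbour of C4 is C12, doubly bonded to C6, the carbon bearing fluorine; the other ring neighbour of C13 is C8, doubly bonded to C1. The partner `[CH:7]#[CH:10]` is ethyne, whose carbons C7 and C10 each bear one hydrogen. The reaction as drawn is `F[C:6]1=[CH:12][CH2:4][CH2:13][CH:8]=[CH:1]1.[CH:7]#[CH:10]>>F[c:6]1[cH:12][cH:4][cH:13][cH:8][cH:1]1.[CH2:7]=[CH2:10]`. The step drawn here, read from left to right, is a transfer of two hydrogens from a cyclohexadiene to an alkyne, drawn as one step. The H4-C4 bond breaks and H4-C7 forms; C13-H13 breaks and H13-C10 forms. C7-C10 goes from a triple to a double bond, giving ethene, in which C7 and C10 each bear two hydrogens. The new ring is the benzene ring of fluorobenzene, in which C4 and C13 each bear one hydrogen. Barriers from the separated molecules, in electronic energy, in the gas phase, on geometries optimised at B3LYP-D3(BJ)/def2-SVP. Between B3LYP/def2-SVP and B3LYP-D3(BJ)/def2-SVP this step's barrier moves by -4.3 kcal/mol: from 27.0 kcal/mol to 22.7 kcal/mol. In its class the 46 steps computed alike have a median move of -5.3 kcal/mol; eight of ten are found in the span from -6.9 kcal/mol to -4.4 kcal/mol: this step lies over the upper end of that span. For a next step of this class computed alike, add the class's median to its barrier at B3LYP/def2-SVP and allow 1.6 kcal/mol either way for the barrier at B3LYP-D3(BJ)/def2-SVP: eight of ten or more of the counted steps lay inside. If nothing is added, this step's barrier at B3LYP/def2-SVP is 4.3 kcal/mol off the one at B3LYP-D3(BJ)/def2-SVP; counting the median in, the sum is 21.7 kcal/mol, the distance 1.0 kcal/mol: within the allowance; the allowance is the longer of the span's two sides from the median, so a step beyond the end nearer the median can still lie within the allowance. This step is itself among the 46 steps counted. This step's barrier is better taken from ωB97M-V/def2-TZVP, which on the same geometries gives 33.7 kcal/mol.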